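What could the forecaster see, and what not? It saw two drawn molecules, the list of bonds that change and the question put to it; it saw no energy, no length and no bond order. The reaction is `CC(=O)[N-:8][N+:5](C)=[CH2:9].C[Se][CH:3]=[CH2:4]>>C[Se][C@H:3]1[CH2:9][N:5](C)[N:8](C(C)=O)[CH2:4]1`, and partner A is `[CH2:9]=[N+:5](C)[N-:8]C(C)=O`, which bears N5, N8 and C9, and partner B is `[CH2:4]=[CH:3][Se]C`, which bears C3 and C4. In the drawing N8 carries a formal negative charge and an acetyl group, N5 carries the formal positive charge, and C9 is a methylene end. C3 bears the methylselanyl group and C4 is the other alkene carbon. C9-C3 forms and N8-C4 forms, so a five-membered ring closes. C9-N5 drops to a single bond, and C3-C4 drops to a single bond.

The forecaster reasoned that the selenium group would make the alkene the donating side and that the acetyl group would make the other molecule the accepting one. It expected the carbon-carbon contact to carry that transfer of charge and to be the more advanced of the two new bonds. The forecaster thought that the lone pair on the acetylated nitrogen would be tied up with the carbonyl group, so that the carbon-nitrogen contact should stay the longer one. On the height of the climb, the forecaster judged that the two molecules should suit each other reasonably, and it expected the cost of organising them to be partly paid already in the complex. For the place of the saddle point along the way, it guessed the middle.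

What has to be known first? The geometry of the saddle point, which has the endo shape. Is it a true saddle point? The optimised structure has a single imaginary frequency of 314i cm-1. How long is the carbon-carbon contact there? The answer is C9-C3 measuring 2.31 Å at the transition state, against C9-C3 measuring 1.54 Å at the product end of the path. On this distance, the blind forecast of 2.20 Å for C9-C3 at the transition state is 0.11 Å shorter than the calculated value and counts as a hit. And the contact to nitrogen? In the same structure one finds N8-C4 measuring 2.20 Å, and the ring ends with N8-C4 measuring 1.47 Å at the product end of the path. The blind forecast of 2.42 Å for N8-C4 at the transition state is 0.22 Å longer than the calculated value. The guess that the carbon-nitrogen contact would stay the longer one does not hold.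

Lengths of unlike bonds are hard to set side by side, and a bond order is the fairer measure. A word on definitions is due here: charges are IAO charges and bond orders are Wiberg bond orders in the IAO basis, at B3LYP-D3(BJ)/def2-SVP. By that measure, the bond order of C9-C3 at the transition state, 0.32, and that of N8-C4, 0.32, are about the same. The two bonds that give up their double-bond character show a bond order of 1.43 for C9-N5 at the transition state and a bond order of 1.58 for C3-C4. Which way has charge moved between the molecules? In the calculation, partner A has given up 0.06 e of charge at the transition state. The guess that the alkene would be the donating side does not hold. How far along is the whole event? Counted over both new bonds, the two forming bonds have made 32% of their change in bond order on average at the transition state. As to where the saddle point lies, the blind forecast that the transition state would be central does not hold: the transition state is early.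

Only now does the question of height make sense, and it needs a convention: energies are given in free energy (harmonic, 1 atm) at ωB97M-V/def2-TZVP//B3LYP-D3(BJ)/def2-SVP in the gas phase, unless something else is named, and a barrier is counted from the complex of the two partners. What does it cost to bend the two molecules into shape, and what comes back? Here the 13.0 kcal/mol of electronic energy to distort partner A, the 9.6 kcal/mol of electronic energy to distort partner B and the electronic interaction energy of -16.6 kcal/mol between them add up to the barrier of 6.0 kcal/mol in electronic energy above the separated molecules at B3LYP-D3(BJ)/def2-SVP in the gas phase. Where does the path end? The ring closure comes with a reaction energy in free energy (harmonic, 1 atm) between the minima at the two ends of the path at ωB97M-V/def2-TZVP//B3LYP-D3(BJ)/def2-SVP in the gas phase that comes to -34.2 kcal/mol. And the climb itself? Computed from the complex, it is a 16.1 kcal/mol barrier in free energy (harmonic, 1 atm) above the complex of the two partners at ωB97M-V/def2-TZVP//B3LYP-D3(BJ)/def2-SVP in the gas phase. Against that number, the blind forecast of 22.5 kcal/mol for the barrier in free energy (harmonic, 1 atm) above the complex of the two partners at ωB97M-V/def2-TZVP//B3LYP-D3(BJ)/def2-SVP in the gas phase lies 6.4 kcal/mol over the calculated value.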